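`[F:4][C:7][F:9].CO[C:1]#[C:8]C(F)(F)F`

Take C1, C7 and C8 and ask which bonds have to be made and which have to be broken in this reaction: `[F:4][C:7][F:9].CO[C:1]#[C:8]C(F)(F)F>>CO[C:1]1=[C:8](C(F)(F)F)[C:7]1([F:4])[F:9]`. As drawn, from left to right, this step is an addition of a singlet carbene to an alkyne (a cyclopropene forms). What is the carbene? It is the small molecule on the left, whose carbon C7 carries two atoms, F4 and F9, and no hydrogen. And its partner? That is the alkyne, with C1 and C8 joined by a triple bond. C1 bears a methoxy group through its oxygen, while C8 bears a trifluoromethyl group, so you are looking at two alkyne carbons with different substituents. Which bonds do you have to make? There are two, C7-C1 and C7-C8, and both start from the same carbon, C7. Which bond do you have to break? As drawn, none. What happens to C1-C8? You see it drawn triple on the left and double on the right. Now count the atoms of the new ring: C1, C8 and C7 make a three-membered ring. The geometries are those optimised in the gas phase, and a solvent model enters by single-point energies on them; barriers are told in electronic energy, at B3LYP-D3(BJ)/def2-SVP; the zero of every barrier is the separated molecules. In the gas phase this step's barrier is 2.6 kcal/mol; in a conductor-like polarizable continuum model of toluene it is 3.7 kcal/mol, and the shift is +1.1 kcal/mol. With 112 steps of this class counted, a median shift of +0.8 kcal/mol is found, and a span of +0.5 kcal/mol to +1.0 kcal/mol for eight of ten; this step belongs to those counted and lies above that span. As for a further step of this class, add 0.8 kcal/mol to its barrier in the gas phase to estimate the one in the conductor-like model of toluene; the margin that goes with the estimate is 0.3 kcal/mol, the span's greatest distance from the median; such a margin leaves the continuum model's own error aside. For the step at hand, 2.6 kcal/mol plus 0.8 kcal/mol gives 3.4 kcal/mol, while the conductor-like model of toluene gives 3.7 kcal/mol; the gap, 0.3 kcal/mol, lies inside the margin; had nothing been added, 1.1 kcal/mol would lie between the two; a step past the span's end nearer the median may still be inside the margin, which goes by the longer side.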